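I start with what is drawn. Partner A is `C[C:3](=[N+:9]=[N-:6])c1ccccc1`, which bears C3, N6 and N9, and partner B is `[CH:7]1=[CH:5]C1`, which bears C5 and C7. C3 carries a methyl group and a phenyl group, and it is joined to N9, which is joined to the end nitrogen N6. C5 and C7 are the two doubly bonded carbons of a ring of three atoms. The whole change is `C[C:3](c1ccccc1)=[N+:9]=[N-:6].C1[CH:5]=[CH:7]1>>C[C@@:3]1(c2ccccc2)[N:9]=[N:6][C@@H:7]2C[C@H:5]12`.

Which bonds must change? C3-C5 forms. N6-C7 forms. C5-C7 drops to a single bond, and so does C3-N9. The reacting atoms C3, N9, N6, C7 and C5 close a ring of five atoms.

Now the expectations from the structures alone. The forecaster reasoned that the carbon end of partner A is the nucleophilic end and that the nitrogen end is the weaker bonding partner. It reasoned that the phenyl group would temper this somewhat. One would then expect the carbon-carbon bond to be further along at the transition state than the nitrogen-carbon bond, and the nitrogen-carbon distance should be the longer one. The forecaster thought that partner B is an unusually eager partner, so both new bonds should still be long and the barrier should be low.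

I go to the geometry. The optimised saddle point has C3-C5 at 2.33 Å and N6-C7 at 2.34 Å at the transition state. On the carbon-carbon distance, the forecast of 2.25 Å for C3-C5 is 0.08 Å shorter than the calculated value and counts as a hit. The forecast of 2.50 Å for N6-C7 is 0.16 Å longer than the calculated value.

How far has each bond come? I need a convention here: charges are IAO charges and bond orders are Wiberg bond orders in the IAO basis, at B3LYP-D3(BJ)/def2-SVP. I find that C3-C5 has covered 25% of the way to its product bond order at the transition state, and that N6-C7 has covered 23% of the way to its product bond order. As to which of the two is further, the blind forecast that C3-C5 would be further along than N6-C7 at the transition state does not hold: C3-C5 and N6-C7 are about equally far along at the transition state. Along the path the bonds change in one stage, and the saddle point is early.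

Which partner gives electrons? The two orbital gaps come next: the gap from the HOMO of partner A to the LUMO of partner B at B3LYP-D3(BJ)/def2-SVP, 5.5 eV, and the gap from the HOMO of partner B to the LUMO of partner A at B3LYP-D3(BJ)/def2-SVP, 5.4 eV, are about the same. In net charge, partner A has given up 0.10 e of charge at the transition state.

What does bending each partner into shape cost? A convention for the energies stands in front: what follows is electronic energy with zero-point energy at ωB97M-V/def2-TZVP on geometries from B3LYP-D3(BJ)/def2-SVP in the gas phase wherever nothing else is named, with each barrier counted from the complex of the two partners. In the calculation, the electronic distortion energy of partner B at B3LYP-D3(BJ)/def2-SVP in the gas phase, 5.5 kcal/mol, is smaller than that of partner A, 13.7 kcal/mol. Against this stands an electronic interaction energy of -13.7 kcal/mol between the two distorted partners at the transition state at B3LYP-D3(BJ)/def2-SVP in the gas phase.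

How high is the climb? I obtain a barrier of 12.5 kcal/mol in electronic energy with zero-point energy above the complex of the two partners at ωB97M-V/def2-TZVP//B3LYP-D3(BJ)/def2-SVP in the gas phase. For the height, the blind forecast of 10.0 kcal/mol for the barrier in electronic energy with zero-point energy above the complex of the two partners at ωB97M-V/def2-TZVP//B3LYP-D3(BJ)/def2-SVP in the gas phase lies 2.5 kcal/mol under the calculated value.

Where does the step end? The path closes with a reaction energy of -56.0 kcal/mol in electronic energy with zero-point energy between the minima at the two ends of the path at ωB97M-V/def2-TZVP//B3LYP-D3(BJ)/def2-SVP in the gas phase.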